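Which bonds have to be made and broken in `C[C:5](=[O:3])/[CH:4]=[C:1](/c1ccccc1Cl)[CH3:6]>>C/[C:5]([OH:3])=[CH:4]/[C:1](c1ccccc1Cl)=[CH2:6]`?

One bond forms, H6-O3, and one breaks, H6-C6. The step drawn here, read from left to right, is a [1,5] sigmatropic shift of hydrogen from a methyl group, cis to the carbonyl group, to the oxygen of an enone or enal, giving a dienol.

Let us take the two molecules in turn. On the left stands the enone, a methyl ketone. C5 holds O3 by a double bond, carries a methyl group and is joined to C4, a carbon with one hydrogen. C4 is doubly bonded to C1, and C1 bears an ortho-chlorophenyl group and the methyl carbon C6. The reacting chain runs O3, C5, C4, C1, C6, and H6 passes from the carbon at one end to the oxygen at the other.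

On the right stands the dienol, in which O3 and H6 make up a hydroxyl group on C5. C6 is a methylene end there: C6-C1 rises to a double bond, and C1-C4 drops to a single bond. C4-C5 also rises to a double bond, and C5-O3 drops to a single bond. As drawn, the hydroxyl group lies on the same side of C4-C5 as C1, and the methyl group on C5 lies on the opposite side.

Reaction energies are differences between the reactant and the product, each at its lowest located minimum; the comparison is of electronic energies in the gas phase; both levels are run on one set of geometries, from B3LYP-D3(BJ)/def2-SVP. This step's reaction energy is 6.1 kcal/mol at M06-2X/def2-TZVP and 8.0 kcal/mol at ωB97M-V/def2-TZVP: the reaction energy shifts by +1.9 kcal/mol. In this class, with 153 steps counted, the shift has a median of +1.8 kcal/mol, eight of ten from +1.5 kcal/mol to +2.0 kcal/mol; this step is among those counted and lies inside that span. Given a further step of the class, add 1.8 kcal/mol to the value at M06-2X/def2-TZVP, and the result estimates its reaction energy at ωB97M-V/def2-TZVP, with a margin of 0.3 kcal/mol, that span's farthest reach from its median; what the margin covers is the shift's spread among the counted steps, not the error of either level. Worked on this step, 6.1 kcal/mol plus 1.8 kcal/mol makes 7.9 kcal/mol, against 8.0 kcal/mol at ωB97M-V/def2-TZVP, 0.1 kcal/mol away, inside the margin.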